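Look at the structures as drawn: `Cl[C:1]1=[CH:5][CH:7]=[CH:4][CH2:10][CH2:12]1.C[C:6]#[C:8]C>>Cl[c:1]1[cH:5][cH:7][cH:4][cH:10][cH:12]1.C/[CH:6]=[CH:8]\C`. Partner A is `Cl[C:1]1=[CH:5][CH:7]=[CH:4][CH2:10][CH2:12]1`, which bears C1, H12, H10, C4, C5, C7, C10 and C12, and partner B is `C[C:6]#[C:8]C`, which bears C6 and C8. The chlorine sits on C1, and C1 is bonded to C12, one of the two ring methylene carbons. The other methylene carbon, C10, is bonded to C12 and to C4, and it has no chlorine-bearing neighbour. In partner B, each of the two alkyne carbons, C6 and C8, carries a methyl group. The step drawn here, read from left to right, is a transfer of two hydrogens from a cyclohexadiene to an alkyne, drawn as one step.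

What has to change? Two bonds break, H10-C10 and C12-H12, and two form, H10-C6 and H12-C8. The C6-C8 triple bond drops to a double bond, and the product alkene is drawn with its two methyl groups on the same side. Both hydrogens leave neighbouring ring carbons and arrive on neighbouring alkyne carbons. Several things stay open. Does one hydrogen travel while the other waits? C12 stands next to the chlorine-bearing carbon: do the two departing hydrogens differ for that reason?

Start with the geometry of the saddle point. The optimised structure has 1.47 Å for H10-C6 and 1.47 Å for H12-C8 and 1.28 Å for H10-C10 and 1.26 Å for C12-H12 at the transition state. A distance is one measure, and the next question is how far each bond has come in its change of order. For this question, the charges are IAO charges and the bond orders are of Wiberg's kind, in the IAO basis, at B3LYP-D3(BJ)/def2-SVP. On the ring side, the bond order of H10-C10 at the transition state, 0.58, and that of C12-H12, 0.59, are about the same, and along the path H10-C10 and C12-H12 change together. On the alkyne side, the bond order of H10-C6 at the transition state, 0.34, and that of H12-C8, 0.33, are about the same. Bonds between carbons change their order as well, and here the calculation has a C6-C8 bond order of 2.32 at the transition state and a C10-C12 bond order of 1.11.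

Where does this point lie between the two ends? The four forming and breaking bonds have made 37% of their change in bond order on average, and this is an early transition state. How evenly is that change shared? At the transition state, H10-C6, H12-C8, H10-C10 and C12-H12 are about equally far along. As for the course of the path, the path runs in one stage.

Does charge pass between the partners on the way? Partner A has given up 0.06 e of charge at the transition state, and partner B has taken up 0.06 e of charge at the transition state.

How high is the climb? The level is ωB97M-V/def2-TZVP//B3LYP-D3(BJ)/def2-SVP in the gas phase, the energies are given in electronic energy and a barrier is counted from the complex of the two partners, unless something else is named. For this step the computed result is a 40.7 kcal/mol barrier at ωB97M-V/def2-TZVP//B3LYP-D3(BJ)/def2-SVP in the gas phase, in electronic energy, above the complex of the two partners. What does it cost to bend each partner into its shape at the saddle point? The 28.0 kcal/mol of electronic energy to distort partner A, the 16.6 kcal/mol of electronic energy to distort partner B and the electronic interaction energy of -19.6 kcal/mol between them add up to the barrier of 25.0 kcal/mol in electronic energy above the separated molecules at B3LYP-D3(BJ)/def2-SVP in the gas phase. And where does the step end? The two ends of the path are separated by a -40.9 kcal/mol reaction energy at ωB97M-V/def2-TZVP//B3LYP-D3(BJ)/def2-SVP in the gas phase, in electronic energy, between the minima at the two ends of the path.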